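What barrier and what reaction energy do the available levels of theory give for the step `C1C[N+:4]([O-:1])=[CH:2]C1.C1COC([C:7]#[CH:6])O1>>C1C[N:4]2[O:1][CH:6]=[C:7](C3OCCO3)[C@H:2]2C1`, and how far do these numbers differ from level to level?

At the saddle point the reacting atoms form a ring of five atoms: O1, N4, C2, C7 and C6. On the left of the drawn reaction, O1 carries the negative charge and is bonded to N4. N4 carries the positive charge, stands in a five-membered ring and is double-bonded to C2. Also on the left, C7 and C6 are joined by a triple bond; C6 carries a hydrogen, and C7 carries a ring carbon bonded to two oxygens. Two bonds form, C2-C7 and O1-C6. C2-N4 drops to a single bond, and C7-C6 drops to a double bond. The step drawn here, read from left to right, is a 1,3-dipolar cycloaddition of a nitrone to an alkyne.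

The optimised structures of the saddle point and of the minima on both sides come from B3LYP-D3(BJ)/def2-SVP; every other level here is a single point on those structures. How high is the saddle point above the complex of the two partners? How much energy separates the minima at the two ends? What does each single point make of both questions?

What follows is electronic energy at B3LYP-D3(BJ)/def2-SVP in the gas phase, with each barrier counted from the complex of the two partners, wherever nothing else is named. The step has a 14.6 kcal/mol barrier above the complex of the two partners, in electronic energy at B3LYP-D3(BJ)/def2-SVP in the gas phase. Beside it stands a reaction energy that comes to -43.3 kcal/mol between the minima at the two ends of the path, in electronic energy at B3LYP-D3(BJ)/def2-SVP in the gas phase.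

The first single point keeps the basis set of the optimisation and has a 16.7 kcal/mol barrier above the complex of the two partners, in electronic energy at B3LYP/def2-SVP//B3LYP-D3(BJ)/def2-SVP in the gas phase. With it comes a reaction energy that comes to -41.6 kcal/mol between the minima at the two ends of the path, in electronic energy at B3LYP/def2-SVP//B3LYP-D3(BJ)/def2-SVP in the gas phase. Set against B3LYP-D3(BJ)/def2-SVP, B3LYP/def2-SVP//B3LYP-D3(BJ)/def2-SVP raises the barrier, counted from the complex of the two partners, by 2.1 kcal/mol; both barriers are in electronic energy in the gas phase.

The next single point changes the basis set and has a 16.4 kcal/mol barrier above the complex of the two partners, in electronic energy at B3LYP/6-31G(d)//B3LYP-D3(BJ)/def2-SVP in the gas phase. Its end points are separated by a reaction energy that comes to -43.2 kcal/mol between the minima at the two ends of the path, in electronic energy at B3LYP/6-31G(d)//B3LYP-D3(BJ)/def2-SVP in the gas phase. Set against B3LYP-D3(BJ)/def2-SVP, B3LYP/6-31G(d)//B3LYP-D3(BJ)/def2-SVP raises the barrier, counted from the complex of the two partners, by 1.8 kcal/mol; both barriers are in electronic energy in the gas phase.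

Now a different density functional enters, in two basis sets. The first of the pair has a 17.5 kcal/mol barrier above the complex of the two partners, in electronic energy at M06-2X/6-311+G(d,p)//B3LYP-D3(BJ)/def2-SVP in the gas phase. Alongside stands a reaction energy that comes to -43.9 kcal/mol between the minima at the two ends of the path, in electronic energy at M06-2X/6-311+G(d,p)//B3LYP-D3(BJ)/def2-SVP in the gas phase. Set against B3LYP-D3(BJ)/def2-SVP, M06-2X/6-311+G(d,p)//B3LYP-D3(BJ)/def2-SVP raises the barrier, counted from the complex of the two partners, by 2.9 kcal/mol; both barriers are in electronic energy in the gas phase.

The second of the pair has an 18.5 kcal/mol barrier above the complex of the two partners, in electronic energy at M06-2X/def2-TZVP//B3LYP-D3(BJ)/def2-SVP in the gas phase. The same single point has a reaction energy that comes to -43.4 kcal/mol between the minima at the two ends of the path, in electronic energy at M06-2X/def2-TZVP//B3LYP-D3(BJ)/def2-SVP in the gas phase. Set against B3LYP-D3(BJ)/def2-SVP, M06-2X/def2-TZVP//B3LYP-D3(BJ)/def2-SVP raises the barrier, counted from the complex of the two partners, by 3.9 kcal/mol; both barriers are in electronic energy in the gas phase.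

One level remains, a third density functional, back in the basis set of the optimisation, and it has a 16.4 kcal/mol barrier above the complex of the two partners, in electronic energy at ωB97X-D/def2-SVP//B3LYP-D3(BJ)/def2-SVP in the gas phase. For the two ends of the step there is a reaction energy that comes to -49.0 kcal/mol between the minima at the two ends of the path, in electronic energy at ωB97X-D/def2-SVP//B3LYP-D3(BJ)/def2-SVP in the gas phase. Set against B3LYP-D3(BJ)/def2-SVP, ωB97X-D/def2-SVP//B3LYP-D3(BJ)/def2-SVP raises the barrier, counted from the complex of the two partners, by 1.8 kcal/mol; both barriers are in electronic energy in the gas phase.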